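Look at the step as drawn: `C[C:8](C)(/[CH:4]=[CH:5]/c1ccc(F)cc1)[S:1][C:2]#[N:9]>>C[C:8](C)=[CH:4][C@@H:5](c1ccc(F)cc1)[N:9]=[C:2]=[S:1]`. On the left, C8 carries two methyl groups and S1, and S1 carries the cyano group. Next to C8 stands the C4-C5 double bond, and C5 carries the para-fluorophenyl ring. What has to change? N9-C5 forms and S1-C8 breaks, while C4-C5 drops to a single bond, C2-N9 drops to a double bond, and C8-C4 and S1-C2 each rise to a double bond. At the transition state S1, C2, N9, C5, C4 and C8 form a ring of six atoms.

The step drawn here, read from left to right, is a [3,3]-sigmatropic rearrangement of an allylic cyanate or thiocyanate to an isocyanate or isothiocyanate.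

So what would you expect from these structures alone? The forecaster reasoned that S1-C8 would be long and weak on a carbon bearing two methyl groups. It reasoned that the aryl ring would ease the partial positive character at C5. The forecaster expected a barrier below that of a simple allylic thiocyanate shift. In the forecaster's view, the isothiocyanate linkage would be clearly preferred over the thiocyanate linkage. The forecaster thought the lost conjugation between alkene and aryl ring would cost a share of that gain. It thought the trisubstituted product alkene would win part of that cost back. The forecaster expected a clearly downhill step.

How high is the climb, then? Energies are given in electronic energy at ωB97M-V/def2-TZVP//B3LYP-D3(BJ)/def2-SVP in the gas phase and a barrier is counted from the reactant at its lowest located minimum, unless something else is named. For this saddle point the calculation gives a 22.4 kcal/mol barrier above the reactant at its lowest located minimum, in electronic energy at ωB97M-V/def2-TZVP//B3LYP-D3(BJ)/def2-SVP in the gas phase. The blind forecast of 24.0 kcal/mol for the barrier in electronic energy above the reactant at its lowest located minimum at ωB97M-V/def2-TZVP//B3LYP-D3(BJ)/def2-SVP in the gas phase lies 1.6 kcal/mol over the calculated value and counts as a hit.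

Now change the kind of energy, one term at a time. Zero-point energy is the vibrational energy that a molecule keeps even at absolute zero. With zero-point energy in the count, you get a 21.7 kcal/mol barrier above the reactant at its lowest located minimum, in electronic energy with zero-point energy at ωB97M-V/def2-TZVP//B3LYP-D3(BJ)/def2-SVP in the gas phase. Enthalpy brings a 21.5 kcal/mol barrier above the reactant at its lowest located minimum, in enthalpy at ωB97M-V/def2-TZVP//B3LYP-D3(BJ)/def2-SVP in the gas phase. Free energy brings a 22.1 kcal/mol barrier above the reactant at its lowest located minimum, in free energy (harmonic, 1 atm) at ωB97M-V/def2-TZVP//B3LYP-D3(BJ)/def2-SVP in the gas phase. Treat the low modes after Grimme and you read a 21.7 kcal/mol barrier above the reactant at its lowest located minimum, in free energy (low modes after Grimme, 1 atm) at ωB97M-V/def2-TZVP//B3LYP-D3(BJ)/def2-SVP in the gas phase. Switch the standard state and you read a 22.1 kcal/mol barrier above the reactant at its lowest located minimum, in free energy (harmonic, 1 M) at ωB97M-V/def2-TZVP//B3LYP-D3(BJ)/def2-SVP in the gas phase. With both changes in place, you have a 21.7 kcal/mol barrier above the reactant at its lowest located minimum, in free energy (low modes after Grimme, 1 M) at ωB97M-V/def2-TZVP//B3LYP-D3(BJ)/def2-SVP in the gas phase.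

What if you keep the geometries and change the level? One set of structures, the saddle point and the minima on both sides as optimised at B3LYP-D3(BJ)/def2-SVP, gives a barrier in electronic energy above the reactant at its lowest located minimum in the gas phase of 13.5 kcal/mol at B3LYP-D3(BJ)/def2-SVP, 12.3 kcal/mol at B3LYP-D3(BJ)/6-31G(d), 13.5 kcal/mol at B3LYP-D3(BJ)/def2-TZVP, 20.7 kcal/mol at ωB97X-D/def2-SVP and 22.4 kcal/mol at ωB97M-V/def2-TZVP. Set against the geometry's own level, from B3LYP-D3(BJ)/def2-SVP to B3LYP-D3(BJ)/6-31G(d)//B3LYP-D3(BJ)/def2-SVP the barrier, counted from the reactant at its lowest located minimum, falls by 1.2 kcal/mol; both barriers are in electronic energy in the gas phase. Next, from B3LYP-D3(BJ)/def2-SVP to B3LYP-D3(BJ)/def2-TZVP//B3LYP-D3(BJ)/def2-SVP the barrier, counted from the reactant at its lowest located minimum, moves by 0.0 kcal/mol: the two values count as about the same; both barriers are in electronic energy in the gas phase. Then comes a change of functional: from B3LYP-D3(BJ)/def2-SVP to ωB97X-D/def2-SVP//B3LYP-D3(BJ)/def2-SVP the barrier, counted from the reactant at its lowest located minimum, rises by 7.2 kcal/mol; both barriers are in electronic energy in the gas phase.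

And a solvent? Going from the gas phase to a conductor-like polarizable continuum model of acetonitrile at B3LYP-D3(BJ)/def2-SVP, in electronic energy, lowers the barrier, counted from the reactant at its lowest located minimum, by 1.9 kcal/mol, and going from the gas phase to the SMD (solvation model based on density) continuum model of acetonitrile at B3LYP-D3(BJ)/def2-SVP, in electronic energy, lowers the barrier, counted from the reactant at its lowest located minimum, by 2.7 kcal/mol. For the other solvent, going from the gas phase to a conductor-like polarizable continuum model of toluene at B3LYP-D3(BJ)/def2-SVP, in electronic energy, moves the barrier, counted from the reactant at its lowest located minimum, by 0.9 kcal/mol: the two values count as about the same, and going from the gas phase to the SMD (solvation model based on density) continuum model of toluene at B3LYP-D3(BJ)/def2-SVP, in electronic energy, lowers the barrier, counted from the reactant at its lowest located minimum, by 1.6 kcal/mol.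

Where does the step lead? The path closes on a reaction energy that comes to -1.6 kcal/mol between the minima at the two ends of the path, in electronic energy at ωB97M-V/def2-TZVP//B3LYP-D3(BJ)/def2-SVP in the gas phase. The calculation reports a reaction energy that comes to -7.6 kcal/mol between the minima at the two ends of the path, in electronic energy at B3LYP-D3(BJ)/def2-SVP in the gas phase. The step ends with a reaction energy that comes to -1.6 kcal/mol between the reactant and the product, each at its lowest located minimum, in electronic energy at ωB97M-V/def2-TZVP//B3LYP-D3(BJ)/def2-SVP in the gas phase. The blind forecast of -11.0 kcal/mol for the reaction energy in electronic energy between the reactant and the product, each at its lowest located minimum at ωB97M-V/def2-TZVP//B3LYP-D3(BJ)/def2-SVP in the gas phase lies 9.4 kcal/mol under the calculated value.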